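Hydroxy and amino groups sit on the reacting atoms of `[H]/N=[CH:5]\[N:4](O)/[C:9](N)=[CH:1]/N>>[H]/N=[CH:5]\[CH:1](N)/[C:9](N)=[N:4]\O`. A class means here the same pattern of bonds that form, break or change their order, between the same elements; its members are steps of two public data sets, computed anew. The reactant is an open chain with no formal charge on any atom. At its centre stands N4, a nitrogen with three single bonds: one to the hydroxy oxygen, one to C5 and one to C9. C5 is an imine carbon; it bears one hydrogen and a double bond to a nitrogen that carries a hydrogen of its own. C9 bears an amino group and stands in a carbon-carbon double bond to C1, and C1 bears one hydrogen and a second amino group. N4 therefore links an imine carbon to one end of an alkene whose two carbons each carry an amino group. In this step the imine carbon C5 passes from nitrogen to carbon, and four bonds take part. N4-C5 breaks and the new bond C5-C1 forms. N4-C9 rises to a double bond, and C9-C1 drops to a single bond. At the saddle point N4, C9, C1 and C5 form a ring of four atoms. The product is again an open chain, and what is new in it is the link between C5 and C1: C1 now bears a hydrogen, an amino group, C9 and C5, and N4 bears the hydroxy group and a double bond to C9. Geometries from B3LYP-D3(BJ)/def2-SVP; on them electronic energies in the gas phase, barriers from the minimum at the reactant end of the path. 57.2 kcal/mol at B3LYP/def2-SVP, 56.8 kcal/mol at B3LYP-D3(BJ)/def2-SVP: this step's barrier moves by -0.4 kcal/mol between the two. For that change the class's median is -0.1 kcal/mol over 196 steps computed alike; eight of ten lie between -1.3 kcal/mol and +0.7 kcal/mol; this step lies inside that span. The class's median move, -0.1 kcal/mol, is small: what counts on a next step of this class computed alike is the allowance: the barrier at B3LYP/def2-SVP with the median added came within 1.2 kcal/mol of the barrier at B3LYP-D3(BJ)/def2-SVP in eight of ten or more of these steps. This step's own sum, 57.1 kcal/mol, misses its barrier at B3LYP-D3(BJ)/def2-SVP by 0.3 kcal/mol: within the allowance; without the median added the miss is 0.4 kcal/mol; this step is one of the 196 steps counted.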